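`N#CC[N:4]=[N+:6]=[N-:1].COC[C:3]#[C:8]C`

A cyanomethyl group sits on N4 of the azide `N#CC[N:4]=[N+:6]=[N-:1]`, with its cyano group one methylene away from that nitrogen. N4 is the substituted end of the chain N4, N6, N1; N6 in the middle carries the formal positive charge, and N1, the free end, carries the formal negative charge. In the alkyne `COC[C:3]#[C:8]C`, C3 and C8 share the triple bond. A methoxymethyl group sits on C3, with its ether oxygen one methylene away from that carbon, and a methyl group sits on C8. Neither alkyne carbon bears hydrogen. The product as drawn is `COC[c:3]1[n:4](CC#N)[n:6][n:1][c:8]1C`. As drawn, from left to right, this step is a 1,3-dipolar cycloaddition of an azide to an alkyne. The two ends of the alkyne differ, and the drawing joins each to a particular end of the azide. Two bonds form: N4-C3 and N1-C8. They close a five-membered ring of C3, N4, N6, N1 and C8, with three nitrogens and two carbons. In this ring, N4 bears the cyanomethyl group, C3 the methoxymethyl group and C8 the methyl group, while N1 and N6 bear no substituent. The geometries come from B3LYP-D3(BJ)/def2-SVP; the barriers, electronic energies in the gas phase, count from the complex of the two partners. This step's barrier reads 22.4 kcal/mol at B3LYP/def2-SVP and 21.9 kcal/mol at B3LYP-D3(BJ)/def2-SVP, a move by -0.5 kcal/mol. The moves of 93 steps computed alike in its class have the median -1.0 kcal/mol; the middle eight tenths reach from -1.9 kcal/mol to +0.4 kcal/mol: this step lies inside that span. In size the class's median move, -1.0 kcal/mol, stays under the allowance, so the allowance matters more; for a next step computed alike expect the barrier at B3LYP-D3(BJ)/def2-SVP within 1.4 kcal/mol of its barrier at B3LYP/def2-SVP plus the class's median: eight of ten or more of the steps counted came within the allowance. With nothing added this step's barriers at B3LYP/def2-SVP and at B3LYP-D3(BJ)/def2-SVP lie 0.5 kcal/mol apart; the sum comes to 21.4 kcal/mol with the median, 0.5 kcal/mol away: within the allowance. This step belongs to the 93 steps counted.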